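`N(C(C)=O)[C@@H]([CH2:8])C(N[C@@H](C)C(=O)O)=O.O(C)C([CH:1]=[CH2:4])=O`

C8-C4 has to form and C4-C1 becomes a single bond in the step drawn as `N(C(C)=O)[C@@H]([CH2:8])C(N[C@@H](C)C(=O)O)=O.O(C)C([CH:1]=[CH2:4])=O>>[CH2:4]([CH:1]C(OC)=O)[CH2:8][C@@H](C(N[C@@H](C)C(=O)O)=O)NC(=O)C`. The step is an attack of a carbon radical on an alkene that bears an acceptor group. In the substrate, C8 is a methylene carbon with an unpaired electron, bonded to a carbon that bears an acetylated nitrogen and an amide carbonyl group. In the methyl acrylate, C4 is the unsubstituted methylene end of the double bond, and C1 bears the ester group. In the product, C8 and C4 are bonded in one chain, and the unpaired electron stands on C1, next to the ester group. The drawing leaves the geometry of the transition state open. How long is the forming bond there, and how long is C4-C1, which is double in the reactant and single in the product? The transition state has C8-C4 measuring 2.38 Å in the transition state, with a C4-C1 separation of 1.35 Å in the transition structure. The drawn double bond appears as C4-C1 at 1.32 Å at the reactant end. The drawn single bond appears as C4-C1 at 1.48 Å in the path's last minimum, and the new bond as C8-C4 at 1.54 Å in the path's last minimum. Two questions of energy remain: how large is the barrier, and where does the step finish? For the energies, gas-phase free energy (Grimme's treatment of low modes, 1 atm and 298 K) is meant, counted from the complex of both partners. OrbMol v2 (a neural network potential) produced both energies and geometries. The calculation gives the addition a 6.5 kcal/mol barrier. For the step as drawn, the computed balance is a -25.5 kcal/mol reaction energy between the path's two minima. Only one starting arrangement and conformer of the partners was followed. The potential was fitted to ωB97M-V in def2-TZVPD. The drawing leaves out a hydrogen bond from a hydrogen on nitrogen of the substrate to a carbonyl oxygen of the methyl acrylate, present at all three points.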